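Let us start at the board with what is drawn. In `C#CC[NH:6]C` the nitrogen N6 carries a methyl group, a propargyl chain ending in the alkyne, and one hydrogen, H6. Its partner `[N:4]#[N:1]` is bare: N4 and N1 are joined by a triple bond, with no substituent on either atom. The alkyne stays as drawn on both sides of the arrow, and so does the methyl group. Now we look at the product, `[H]/[N:1]=[N:4]\[N:6](C)CC#C`. N6 has parted with H6 and has N4 as a new neighbour, while the former H6 stands on N1, the other end of the dinitrogen unit. So the N6-H6 bond breaks, the N6-N4 bond forms and the N1-H6 bond forms. N4-N1 is drawn triple in the reactant and double in the product. At the saddle point the reacting atoms N6, H6, N1 and N4 form a ring of four atoms.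

We have the saddle point and the minima on both sides optimised at B3LYP-D3(BJ)/def2-SVP, and every other level we write up is a single point on those geometries. Two questions go on the board. How high is this barrier? And how far does the number differ from level to level?

Barriers are counted from the separated molecules; unless something else is named they are given in electronic energy, in the gas phase, at B3LYP-D3(BJ)/def2-SVP. The calculation finds a barrier of 85.8 kcal/mol in electronic energy above the separated molecules at B3LYP-D3(BJ)/def2-SVP in the gas phase. We keep this basis set and take the dispersion term away, which leaves a barrier of 88.9 kcal/mol in electronic energy above the separated molecules at B3LYP/def2-SVP//B3LYP-D3(BJ)/def2-SVP in the gas phase. At B3LYP-D3(BJ)/def2-SVP, in electronic energy, the D3(BJ) dispersion term lowers the barrier, counted from the separated molecules, by 3.1 kcal/mol.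

Now we change functional and basis set at the same time. The next single point, on the same structures, comes out with a barrier of 99.5 kcal/mol in electronic energy above the separated molecules at M06-2X/def2-TZVP//B3LYP-D3(BJ)/def2-SVP in the gas phase. Going from B3LYP-D3(BJ)/def2-SVP to M06-2X/def2-TZVP//B3LYP-D3(BJ)/def2-SVP, in electronic energy in the gas phase, raises the barrier, counted from the separated molecules, by 13.7 kcal/mol. The last single point on our list carries a barrier of 97.6 kcal/mol in electronic energy above the separated molecules at ωB97M-V/def2-TZVP//B3LYP-D3(BJ)/def2-SVP in the gas phase. Going from B3LYP-D3(BJ)/def2-SVP to ωB97M-V/def2-TZVP//B3LYP-D3(BJ)/def2-SVP, in electronic energy in the gas phase, raises the barrier, counted from the separated molecules, by 11.8 kcal/mol.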